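How does `C#CC[CH2:3][NH:4][CH:7]=O>>[H]/[N:4]=[CH:3]\CC#C.O=[CH2:7]` come apart, and how does its barrier depend on the kind of calculation?

C7-H3 has to be made, and C3-H3 and C7-N4 have to be broken, all in this one step. What is called its class here: steps of two public data sets, computed anew, whose bonds form, break and change in order between the same elements and in the same pattern as this one's.

Start with the reactant, `C#CC[CH2:3][NH:4][CH:7]=O`. It is a formamide, and its nitrogen, N4, carries one hydrogen, the formyl carbon C7 and a four-carbon chain that ends in a terminal alkyne. The chain is attached through C3, a methylene carbon that bears H3 and a second hydrogen. The carbon next to C3 is another methylene group, and that one holds the alkyne. C7 bears its own hydrogen and a double bond to oxygen, and its third partner is N4. No further substituent stands on any of the reacting atoms, and the two alkyne carbons are not among the atoms whose bonds change. No formal charge is drawn on any atom, and neither the reactant nor either product contains a drawn ring.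

Now follow the atoms. H3 passes from C3 to C7, so one bond forms and two bonds break: C3-H3 breaks, C7-H3 forms, and C7-N4 breaks, which separates the formyl carbon from the nitrogen. N4-C3 rises to a double bond. At the saddle point, C3, H3, C7 and N4 form a ring of four atoms.

Two molecules emerge from the step. One is `[H]/[N:4]=[CH:3]\CC#C`, an imine, in which N4 keeps its hydrogen and is double-bonded to C3, and C3 now bears one hydrogen. The other is `[CH2:7]=O`, formaldehyde, in which C7 now bears the former H3 beside its own hydrogen and the oxygen.

On geometries from B3LYP-D3(BJ)/def2-SVP throughout: electronic energies in the gas phase, with barriers from the minimum at the reactant end of the path. -0.2 kcal/mol: by so much this step's barrier moves from B3LYP/def2-SVP, 88.9 kcal/mol, to B3LYP-D3(BJ)/def2-SVP, 88.7 kcal/mol. For that change the class's median is -0.3 kcal/mol over 86 steps computed alike; eight of ten lie between -0.7 kcal/mol and +0.2 kcal/mol; this step lies inside that span. A small median move, -0.3 kcal/mol: what counts on a next step of this class computed alike is the allowance, 0.5 kcal/mol around the barrier at B3LYP/def2-SVP with the median added: it held in eight of ten or more of these steps. On this step itself 88.9 kcal/mol with the median added gives 88.6 kcal/mol, 0.1 kcal/mol from the 88.7 kcal/mol at B3LYP-D3(BJ)/def2-SVP: within that allowance; taken as it is, the barrier at B3LYP/def2-SVP misses that at B3LYP-D3(BJ)/def2-SVP by 0.2 kcal/mol; this step is itself among the 86 steps counted.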